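All a forecaster had to go on here was the drawing of the reaction and the list of bonds that change; no number from the calculation was in view. Written out, the step is `C[CH:2](C)[NH:8][C@@H:1](C)[O:9]O>>[H]/[N:8]=[CH:1]\C.C[CH:2](C)[O:9]O`. The starting material is `C[CH:2](C)[NH:8][C@@H:1](C)[O:9]O`. C1 carries a methyl group, the nitrogen N8 and the peroxide oxygen O9, and N8 also carries the isopropyl carbon C2. The products are the imine `[H]/[N:8]=[CH:1]\C` and the hydroperoxide `C[CH:2](C)[O:9]O`. C2-N8 breaks and C1-O9 breaks. C2-O9 forms, and C1-N8 rises to a double bond. At the transition state the reacting atoms N8, C1, O9 and C2 form a ring of four atoms.

From these structures one would expect C2 to cross from N8 to O9 while C1 lets go of O9. The forecaster pictured that crossing on one side of the ring with N8 and O9 on the same side. The forecaster judged this the worst geometry for moving a carbon because C2 could not invert. Some help should come from the lone pair on N8 as C1-O9 lengthened. The peroxide oxygen should be a reasonable leaving group. C2 should tolerate partial positive charge better than a primary carbon would. The forecaster argued that breaking a strong carbon-nitrogen bond to make a weaker carbon-oxygen bond in a four-membered ring would outweigh that help. A single figure for the barrier was guessed from that balance. For the transition state the forecaster expected C2 roughly midway between N8 and O9 with both partial bonds long. The forecaster reasoned that C2-N8 would be a little shorter than C2-O9 because the carbon-oxygen bond was weaker and would form later. It guessed a length for each. The forecaster concluded that breaking and forming would be comparably advanced and that the transition state would be central.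

What a chemist wants to know is how hard this step is, so the energy comes up now. Unless something else is named, an energy here is an electronic energy at ωB97M-V/def2-TZVP on geometries from B3LYP-D3(BJ)/def2-SVP in the gas phase, and a barrier is counted from the minimum at the reactant end of the path. For the climb out of the starting material, keeping the structures of the saddle point and of the minima on both sides as B3LYP-D3(BJ)/def2-SVP gave them, the barrier in electronic energy above the minimum at the reactant end of the path in the gas phase is 82.4 kcal/mol at B3LYP-D3(BJ)/def2-SVP, 91.3 kcal/mol at M06-2X/def2-TZVP and 87.8 kcal/mol at ωB97M-V/def2-TZVP. The blind forecast of 48.0 kcal/mol for the barrier in electronic energy above the minimum at the reactant end of the path at ωB97M-V/def2-TZVP//B3LYP-D3(BJ)/def2-SVP in the gas phase came out 39.8 kcal/mol too low. The path then ends with a 14.9 kcal/mol reaction energy in electronic energy between the minima at the two ends of the path at ωB97M-V/def2-TZVP//B3LYP-D3(BJ)/def2-SVP in the gas phase. The saddle point between the two ends has a single imaginary frequency of 397i cm-1, and the path runs in one stage.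

Now for the ring itself, starting with the bond that C2 leaves. The optimised starting material has C2-N8 measuring 1.47 Å at the reactant end of the path. Next comes C2-N8 measuring 2.39 Å at the transition state. The forecast of 2.05 Å for C2-N8 came out 0.34 Å too short.

On the oxygen side, the finished bond shows C2-O9 measuring 1.43 Å at the product end of the path. The partial bond shows C2-O9 measuring 2.03 Å at the transition state. The forecast of 2.15 Å for C2-O9 came out 0.12 Å too long, which counts as a hit.

Across the ring, the other bond that breaks runs from C1-O9 measuring 1.45 Å at the reactant end of the path to C1-O9 measuring 1.60 Å at the transition state.

Lengths are one measure, and the electrons give another. Charges are IAO charges and bond orders are Wiberg bond orders in the IAO basis, at B3LYP-D3(BJ)/def2-SVP. At the two ends of the bond that C2 leaves, the starting material has C2 with a charge of 0.02 e at the reactant end of the path and N8 with a charge of -0.39 e. Then come C2 with a charge of 0.10 e at the transition state and N8 with a charge of -0.56 e. The three bonds of the ring that break or form carry a bond order of 0.37 for C2-O9, a bond order of 0.33 for C2-N8 and a bond order of 0.64 for C1-O9. The imine bond in the making has a bond order of 1.31 for C1-N8.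

How far has each bond come? C2-N8 has made 66% of its change in bond order, while C2-O9 has made 40% of its change in bond order. C1-O9 has made 27% of its change in bond order. At the transition state, C2-N8 is further along than C1-O9, and along the path C2-N8 changes before C1-O9. The motion across the saddle point is shared out among the same bonds: C2-N8 makes up 46% of the stretching of the three forming and breaking bonds in the imaginary mode. Of the remainder, C1-O9 makes up 28% of the stretching of the three forming and breaking bonds in the imaginary mode, and C2-O9 makes up 26% of the stretching of the three forming and breaking bonds in the imaginary mode. The three forming and breaking bonds have made 44% of their change in bond order on average at the transition state.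

Where the saddle point sits on the path is the remaining question. The blind forecast that the transition state would be central holds: this is a central transition state.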